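Which bonds have to be made and broken in `O=[C:8]=[CH2:6].C[C:3](F)=[C:7]=O>>C[C@@:3]1(F)[C:8](=O)[CH2:6][C:7]1=O`? The step drawn here, read from left to right, is a [2+2] cycloaddition of two ketenes to a cyclobutane-1,3-dione. Two bonds form, C6-C7 and C8-C3. Of the bonds already there, none breaks outright: C6-C8 drops to a single bond, and C3-C7 drops to a single bond.

What are the two molecules that carry these atoms? The molecule `[CH2:6]=[C:8]=O` is ketene itself. Its C6 is a methylene end with two hydrogens, double-bonded to C8, and C8 holds an oxygen by a second double bond. The molecule `C[C:3](F)=[C:7]=O` is a ketene with substituents on its terminal carbon. C3 bears a methyl group and a fluorine and is double-bonded to C7, and C7 holds an oxygen by a double bond of its own.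

Which atom meets which? The new bond C6-C7 joins the methylene end of the parent ketene to the oxygen-bearing carbon of the substituted ketene. The new bond C8-C3 joins the oxygen-bearing carbon of the parent ketene to the carbon with the methyl group and the fluorine.

What is new in the product? A four-membered ring, all carbon, runs through C3, C8, C6 and C7. C6 has its two hydrogens and now bonds to both carbonyl carbons, C7 and C8; C3 has its methyl group and its fluorine and bonds to the same two. The carbon-oxygen double bonds at C7 and C8 stand as drawn in the reactants, and these two carbons are the ketone carbons of the ring.

Barriers from the separated molecules, in electronic energy, in the gas phase, on geometries optimised at B3LYP-D3(BJ)/def2-SVP. The barrier of this step: 9.3 kcal/mol at M06-2X/def2-TZVP; 9.1 kcal/mol at ωB97M-V/def2-TZVP; the move, -0.2 kcal/mol. The 99 steps of its class computed alike show -0.4 kcal/mol in the median for that change, eight of ten between -1.3 kcal/mol and +0.2 kcal/mol: this step lies inside that span. Between M06-2X/def2-TZVP and ωB97M-V/def2-TZVP the class's median move is small, -0.4 kcal/mol: on a next step of this class computed alike it is the allowance that counts: 0.9 kcal/mol around the barrier at M06-2X/def2-TZVP with the median added, as in eight of ten or more of these steps. This step's own sum, 8.9 kcal/mol, misses its barrier at ωB97M-V/def2-TZVP by 0.2 kcal/mol: within the allowance; without the median added the miss is 0.2 kcal/mol; this step is itself among the 99 steps counted.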